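A: On seeing `[C@@H](CC[N:7](C)Cc1ccccc1)(C)c1ccc2c(cccc2)c1.[Cl:8][CH2:5]C(=O)NC>>CNC(=O)[CH2:5][N@@+:7](C)(CC[C@H](C)c1ccc2ccccc2c1)Cc1ccccc1.[Cl-:8]`, the forecaster expected that nothing would stabilise the growing charge separation.

B: In kind, the step is a substitution of halide by a tertiary amine. N7-C5 forms and C5-Cl8 breaks. What should ease that change?

A: The forecaster reasoned that the amide carbonyl beside C5 would make that carbon more electrophilic. It thought the amide hydrogen could lean toward the departing Cl8 and help carry the negative charge.

B: And the amine?

A: N7 should be fairly basic and polarisable. Its large substituents could add dispersion contact with the incoming partner.

B: What should work against all that?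

A: The forecaster argued that joining two molecules into one would carry an entropy penalty on top of the electronic barrier.

B: What about the geometry?

A: The forecaster reasoned that the missing stabilisation would push the transition state late. It expected C5-Cl8 to be strongly stretched and N7-C5 to be fairly close to a formed bond. The activated carbon and the contact with the departing chloride should make that a little less extreme.

B: Now the calculation. What stands behind its numbers?

A: OrbMol v2 (a neural network potential) yielded both geometries and energies. Counting starts at the separated molecules, with gas-phase free energy (low modes treated after Grimme, at 298 K and 1 atm), if nothing else is said.

B: How high is the climb?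

A: The climb comes out as a barrier of 34.6 kcal/mol. The blind forecast of 27.0 kcal/mol for the barrier came out 7.6 kcal/mol too low. The path began from a single starting conformer.

B: What does the saddle point look like around the reacting carbon?

A: The optimised structure shows an angle N7-C5-Cl8 of 170° at the transition state. For what comes next, GFN2-xTB provided charges and Wiberg bond orders.

B: And the two changing bonds there?

A: The saddle point shows a bond order of 0.49 for C5-Cl8 at the saddle and a bond order of 0.37 for N7-C5.

B: Where does the charge sit?

A: The substrate has given up charge at the saddle point, while the chloroacetamide has taken up charge at the saddle point.

B: Give me the distances, beginning with the bond that breaks.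

A: The reactant has C5-Cl8 at 1.79 Å at the reactant end of the path, and the saddle point has C5-Cl8 of length 2.32 Å in the transition structure. The guess of 2.38 Å for C5-Cl8 lay 0.06 Å too long.

B: And the bond that forms?

A: The product has N7-C5 at 1.51 Å at the product end of the path, and the saddle point has an N7-C5 separation of 2.03 Å at the transition state. The forecast of 1.98 Å for N7-C5 turned out 0.05 Å too short. The potential was built to copy ωB97M-V in def2-TZVPD.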